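Let us begin with what the forecaster has in front of it: the structures, the bonds that change, the level and the medium. What it cannot see is any number from the calculation. On the board, the reaction as drawn is `c1cc(ccc1)CO[c:9]1[cH:6][cH:2]c2c(c(c(oc2c1C(=O)Nc1ccc(OC)cc1)C)C)=O.F[C:1](F)F>>c1c(CO[C:9]2[C@@H:6]([CH:2]c3c(C=2C(=O)Nc2ccc(cc2)OC)oc(C)c(C)c3=O)[C:1](F)(F)F)cccc1`.

We read the labels off the drawing. C1 is the carbon of the trifluoromethyl radical. C6 carries a hydrogen in the substrate and sits in the ring between C2 and C9. C9 bears the benzyloxy group. One bond forms as drawn, C6-C1. In the product C6 carries both the hydrogen and the trifluoromethyl group, and the unpaired electron is drawn on C2.

As drawn, the step is an addition of a small carbon radical to a carbon of a six-membered aromatic ring.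

Now the forecaster's reasoning. The forecaster reasoned that this radical would be strongly electrophilic and very reactive. It expected an early transition state. The forecaster argued that the oxygen on C9 would donate electron density to C6 and favour the attack there. The forecaster thought that the ketone and the amide would deactivate the ring somewhat. It judged that these effects would partly cancel and that the electronic barrier would be low. It reasoned that joining two separate species would cost translational and rotational entropy. It expected that cost to sit on top of the electronic barrier. For the geometry, the forecaster expected the forming bond to remain long, well beyond the finished bond. It reasoned that the high reactivity of this radical would push that distance slightly longer.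

Now we turn to the calculation. Gas-phase free energy (1 atm, 298 K, Grimme's treatment of low modes) is meant, counted from the separated molecules. Energies and coordinates stem from a neural network potential named OrbMol v2.

How high is the climb? This step carries a barrier of 16.6 kcal/mol. The blind forecast of 11.0 kcal/mol for the barrier lay 5.6 kcal/mol too low. For the balance of the two sides, we write down a -4.7 kcal/mol reaction energy, between the separate, relaxed molecules of both sides. The path was traced from a single initial conformer.

Next we look at the geometry, with the two ring bonds at the attacked carbon. We see C6-C2 at 1.37 Å at the start of the path and C9-C6 at 1.40 Å at the start of the path. The same pair shows C6-C2 measuring 1.41 Å in the transition structure and C9-C6 at 1.43 Å at the transition state. On the other side of the arrow we read C6-C2 at 1.50 Å at the product end of the path and C9-C6 at 1.51 Å at the product end.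

That leaves the new bond, which shows a C6-C1 separation of 1.54 Å in the path's last minimum and C6-C1 at 2.14 Å in the transition structure. The guess of 2.32 Å for C6-C1 ended up 0.18 Å too long. The potential approximates ωB97M-V with def2-TZVPD. A fit to DFT on related steps raised the energy of the separated reactants by four tenths of a kcal/mol.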